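`C/[N+:5]([CH2-:9])=[CH:3]\C#N.N#CC[CH:8]=[CH2:2]>>C[N:5]1[CH2:9][C@@H:8](CC#N)[CH2:2][C@@H:3]1C#N`

`C/[N+:5]([CH2-:9])=[CH:3]\C#N.C[CH:8]=[CH2:2]>>C[N:5]1[CH2:9][C@@H:8](C)[CH2:2][C@@H:3]1C#N`

One class holds both reactions shown: taken from left to right as drawn, either one is a 1,3-dipolar cycloaddition of an azomethine ylide to an alkene.

Same in both, the cyanomethyl member and the methyl member: the ylide on the left-hand side. N5 carries a methyl group and the formal plus charge, C9 is the methylene end with the formal minus charge, and C3 is double-bonded to N5 and bears a cyano group. Its partner on the left is a terminal alkene, with C2 as the bare methylene end and C8 as the substituted end. The right-hand side is one molecule, a five-membered ring of N5, C9, C8, C2 and C3. It has two bonds that the left-hand side lacks: C3-C2 forms and C9-C8 forms. C2-C8 drops to a single bond. The carbon-nitrogen double bond of the ylide is gone too, a single bond in the ring, and so are both formal charges. The changed group stands on C8, an atom whose bonds change, on both sides of the arrow. In the cyanomethyl member it is a methylene carrying a cyano group, with that cyano group one carbon away from C8; in the methyl member it is a plain methyl. In the ring, C8 has C2 and C9 as neighbours.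

What is compared throughout is the electronic reaction energy at B3LYP-D3(BJ)/def2-SVP; either member's reaction energy is a difference between the separate, relaxed molecules of the two sides: right-hand side less left-hand side; which member has the lower, that is the more negative, reaction energy is said only for differences above 1.0 kcal/mol; the structures of reactants and products were optimised once, in the gas phase, and both media use them.

For the reaction energy in the gas phase the calculation returns -57.0 kcal/mol for the cyanomethyl member and -56.7 kcal/mol for the methyl member: a difference of 0.3 kcal/mol, too close to call.

Taken in a conductor-like polarizable continuum model of acetonitrile, the reaction energy is -53.3 kcal/mol in the cyanomethyl member's case and -52.2 kcal/mol in the methyl member's; the cyanomethyl member's reaction energy is the lower of the two, by 1.1 kcal/mol.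

Subtracting the cyanomethyl member's reaction energy from the methyl member's gives the energy of a formal exchange: the methyl member's reaction forwards, the cyanomethyl member's backwards.

The cyanomethyl member's reaction energy shifts by +3.7 kcal/mol between the gas phase and the conductor-like model of acetonitrile; the methyl member's shifts by +4.5 kcal/mol; the difference between the two changes by 0.8 kcal/mol, from +0.3 kcal/mol to +1.1 kcal/mol.

From 354 reactions of this class 381 pairs were formed and counted: one reaction energy shifts by 4.3 kcal/mol and a pair's difference by 0.5 kcal/mol (median sizes); in eight pairs out of ten the difference changes by 1.0 kcal/mol at most; of 298 pairs with a lower member in the gas phase, that member is still the lower in the conductor-like model of acetonitrile in 280, the other one in none, and the call is too close in 18; this pair is one of the pairs counted for the class.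

If a further pair from the class is to be judged, the difference in the gas phase is kept as the estimate in the conductor-like model of acetonitrile, with 1.0 kcal/mol either way covering eight cases out of ten; in 280 of the 298 ranked pairs the lower member stays the same; a difference changes by 0.5 kcal/mol in the median, a reaction energy on its own shifts by 4.3 kcal/mol: at least twice as much; the accuracy of the continuum model is not what these counts test.

Held against that rule, this pair's difference changes by 0.8 kcal/mol, within the rule's 1.0 kcal/mol; in the gas phase no lower member can be named, while in the conductor-like model of acetonitrile the cyanomethyl member lies lower.

How often such an estimate holds was counted on some computed cases of the class; for further cases it may hold less often.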